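The groups around the reacting atoms can be read straight off the drawing, `C[C@@H]1[C@@H](S(C)(=O)=O)[C@H:3]2[N:9]=[N:6][C@:7]1(C)[N:4]=[N:1]2>>C[C@@H]1[C@@H](S(C)(=O)=O)[CH:3]=[N:9][N:6]=[C:7]1C.[N:1]#[N:4]`: C3 bears a hydrogen, and C7 bears a methyl group and no hydrogen. The ring carbon next to C3 carries a methylsulfonyl group and a hydrogen. The ring carbon next to C7 carries a methyl group and a hydrogen. Those two carbons are bonded to each other, and neither of them has a label. The sulfur of the sulfone group is bonded to its ring carbon, to a methyl group and to two oxygens, and it stands one carbon away from C3. The neighbours of C7 carry no sulfone group.

The reactant, `C[C@@H]1[C@@H](S(C)(=O)=O)[C@H:3]2[N:9]=[N:6][C@:7]1(C)[N:4]=[N:1]2`, is a bicycle with C3 and C7 as its bridgeheads. Three bridges of two atoms each join them: N9 and N6, N4 and N1, and the pair of substituted carbons. N9-N6 and N4-N1 are both drawn as double bonds. Any two bridges make up a six-membered ring.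

The step drawn here, read from left to right, is a retro-Diels-Alder loss of dinitrogen from the bicyclic adduct of an azine and an alkene.

Two bonds break in this step: C7-N4 and N1-C3. These are the bonds that tie the bridge of N4 and N1 to the two bridgeheads. That bridge leaves as dinitrogen, `[N:1]#[N:4]`, with N1 and N4 now joined by a triple bond. What remains is `C[C:7]1=[N:6][N:9]=[CH:3][C@H](S(C)(=O)=O)[C@H]1C`, a six-membered ring of four carbons and two adjacent nitrogens. In this ring C7-N6 rises to a double bond, C3-N9 rises to a double bond, and N9-N6 drops to a single bond. The chain C3, N9, N6, C7 therefore carries two carbon-nitrogen double bonds joined through a nitrogen-nitrogen single bond. C3 keeps its hydrogen and C7 keeps its methyl group, so the two ends of that chain stay different. The two carbons of the third bridge keep all their bonds as drawn, and the methylsulfonyl group and the methyl group stay where they are, on neighbouring ring carbons.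

Energies are electronic, at B3LYP-D3(BJ)/def2-SVP in the gas phase, counted from the minimum at the reactant end of the path; how far a bond has come means the share made of its change in Wiberg bond order between the path's two ends. 8.6 kcal/mol up to the saddle point, -33.2 kcal/mol from end to end of the path. The saddle point has C7-N4 at 1.81 Å (bond order 0.56) and N1-C3 at 1.81 Å (bond order 0.57). The 376 steps of its class, computed alike, have a median of 39% for how far the two breaking bonds have come at the saddle point, and eight of ten lie between 36% and 42%; here it is 41% on the mean: this step lies at the upper edge of that span, within a point of its end. These steps split at their median reaction energy, -35.3 kcal/mol: the more downhill half has its saddle points at a median of 38%, the other half at 39%: within a point of each other: in this class the two halves do not part; this step is of the less downhill half. Beside two other classes computed alike, from the most downhill on, each with its median reaction energy and the median of how far the bonds have come at its saddle points: this step's own class, 376 steps: -35.3 kcal/mol, 39%; 246 steps of the kind a retro-Diels-Alder loss of carbon dioxide from the bicyclic adduct of a 2-pyrone and an alkene: -9.5 kcal/mol, 54%; 78 steps of the kind a selenoxide syn elimination: -6.5 kcal/mol, 46%. Within 3 points of the median of this step's class: there lie eight of ten or more of its steps, and so much a next step of the class has to allow for.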